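What happens to the atoms of this molecule as it rearranges: `c1ccc(/[CH:1]=[CH:6]\[CH2:2][O:5][C:8]#[N:3])cc1>>c1ccc([C@H:1]([N:3]=[C:8]=[O:5])[CH:6]=[CH2:2])cc1`?

The ring of atoms in which the bonds change holds six atoms at the saddle point: C1, C6, C2, O5, C8 and N3, in that order around the ring. The step drawn here, read from left to right, is a [3,3]-sigmatropic rearrangement of an allylic cyanate or thiocyanate to an isocyanate or isothiocyanate.

Take the reactant atom by atom. A phenyl group sits on C1, and C1 also bears one hydrogen. C1 is joined by a double bond to C6, which bears one hydrogen as well. The other neighbour of C6 is the methylene carbon C2, and as drawn the phenyl group and C2 stand cis across that double bond. C2 carries the oxygen O5, and O5 carries the cyano group, whose carbon is C8 and whose nitrogen is N3, the two joined by a triple bond. N3 ends the chain and has no other partner.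

Now the changes. N3-C1 forms, and this new bond joins the nitrogen of the cyano group to the carbon that bears the phenyl group. O5-C2 breaks, which detaches the oxygen from the methylene carbon. C2-C6 rises to a double bond, and C6-C1 drops to a single bond. C8-O5 rises to a double bond, and N3-C8 drops to a double bond.

The product is new in three places. C1 is a stereocentre that bears the phenyl group, one hydrogen, the vinyl carbon C6 and the nitrogen N3 of an isocyanate group. C2 is a terminal methylene end. O5 is a terminal oxygen, bound to C8 alone.

Counted from the reactant at its lowest located minimum; in this class one molecule passes through the saddle point; all at B3LYP-D3(BJ)/def2-SVP in the gas phase, the geometries and harmonic frequencies too. Added here is the change in zero-point energy, the energy that a molecule's vibrations keep even at absolute zero. A correction of -1.5 kcal/mol leads from 14.5 kcal/mol in electronic energy to 13.0 kcal/mol with zero-point energy. 168 reactions counted for the class: a median correction of -0.9 kcal/mol, four in five between -1.4 kcal/mol and -0.6 kcal/mol. Taking 0.9 kcal/mol off the electronic barrier of each of these reactions gave the one with zero-point energy to within 0.5 kcal/mol in at least four cases in five: the margin to keep. Here: 13.6 kcal/mol with the median correction, 13.0 kcal/mol by the calculation: 0.6 kcal/mol apart, outside the margin.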